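The two bonds that have to be made in `Cl/[CH:9]=[CH:5]/[CH:8]=[CH2:1].O=C(C(F)(F)F)[C:4]1=[CH:3]CCC1>>O=C(C(F)(F)F)[C@@:4]12CCC[C@@H:3]1[C@H:9](Cl)[CH:5]=[CH:8][CH2:1]2` are C1-C4 and C9-C3. Alongside them, C1-C8, C5-C9 and C4-C3 each drop to a single bond, and C8-C5 rises to a double bond. Partner A is `[CH2:1]=[CH:8]/[CH:5]=[CH:9]/Cl`, which bears C1, C5, C8 and C9, and partner B is `O=C([C:4]1=[CH:3]CCC1)C(F)(F)F`, which bears C3 and C4. The step drawn here, read from left to right, is a Diels-Alder reaction. The ring that holds the reacting double bond sits under the diene's two inner atoms, and the group on that ring's reacting carbon points away from them.

The chain of partner A runs C1, C8, C5, C9, so its two ends are the atoms that take up the new bonds. These ends differ: C9 carries a chlorine atom, whereas C1 is a methylene end. The two reacting carbons of partner B differ as well: C4 carries the carbonyl group with its trifluoromethyl group, and C3 carries a hydrogen atom. Partner B holds a five-membered ring, and the product holds that ring fused to a new six-membered ring.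

With unlike ends on both partners, what do the two new bonds look like at the transition state? The saddle point shows lengths of 2.44 Å for C1-C4 and 2.08 Å for C9-C3 at the transition state. Charges are IAO charges and bond orders are Wiberg bond orders in the IAO basis, at B3LYP-D3(BJ)/def2-SVP. Which of the two new bonds has come further? The optimised structure has a C1-C4 bond order of 0.26 at the transition state and a C9-C3 bond order of 0.44. At the transition state, C9-C3 is further along than C1-C4. In terms of progress, C1-C4 has made 27% of its change in bond order at the transition state, and C9-C3 has made 44% of its change in bond order. Where, then, does this structure lie between the reactants and the product? The two forming bonds have made 35% of their change in bond order on average, and the saddle point is early. The path runs in one stage.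

Now the energies. Unless something else is named, an energy here is an electronic energy at ωB97M-V/def2-TZVP on geometries from B3LYP-D3(BJ)/def2-SVP in the gas phase and a barrier is counted from the separated molecules. Which pairing of occupied and empty frontier orbitals lies closer? In the calculation, the gap from the HOMO of partner B to the LUMO of partner A at B3LYP-D3(BJ)/def2-SVP, 6.2 eV, is larger than the gap from the HOMO of partner A to the LUMO of partner B at B3LYP-D3(BJ)/def2-SVP, 4.1 eV. What does it cost to bend each partner into shape? Here the electronic distortion energy of partner B at B3LYP-D3(BJ)/def2-SVP in the gas phase, 12.7 kcal/mol, is smaller than that of partner A, 20.1 kcal/mol. Set against these costs is an electronic interaction energy of -22.9 kcal/mol between the two distorted partners at the transition state at B3LYP-D3(BJ)/def2-SVP in the gas phase.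

How high is the step as a whole? The calculation puts it at a 17.7 kcal/mol barrier in electronic energy above the separated molecules at ωB97M-V/def2-TZVP//B3LYP-D3(BJ)/def2-SVP in the gas phase. And where does the step end? The product lies at a reaction energy that comes to -41.8 kcal/mol in electronic energy between the separate, relaxed molecules of the two sides at ωB97M-V/def2-TZVP//B3LYP-D3(BJ)/def2-SVP in the gas phase.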